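`[Pd+:3](<-[P:6](C)(C)c1ccccc1)(<-[OH:2][B-:4]1(OCCO1)[c:5]1ccc(cc1)F)[c:1]1n(C)nc2cc(N/C(C)=C3/C(OC(C)=CC3=O)=O)ccc21`

Pd3-C1, Pd3-P6 and Pd3-O2 stay on both sides of the step, and the indazole with its side chain goes along untouched. Here is what I am looking at. `[Pd+:3](<-[P:6](C)(C)c1ccccc1)(<-[OH:2][B-:4]1(OCCO1)[c:5]1ccc(cc1)F)[c:1]1n(C)nc2cc(N/C(C)=C3/C(OC(C)=CC3=O)=O)ccc21>>[Pd:3](<-[P:6](C)(c1ccccc1)C)([c:5]1ccc(cc1)F)([c:1]1n(C)nc2c1ccc(N/C(C)=C1/C(=O)OC(C)=CC1=O)c2)<-[OH:2][B:4]1OCCO1` What happens here is a transmetalation from a bound boronate. Pd3 carries dimethylphenylphosphine through P6. On B4 I read O2, the glycol ring and C5 of the fluorophenyl group. At the start C5 is bound to B4 and already reaches the fourth site on Pd3. The origin of both energies and geometries is OrbMol v2 (a neural network potential).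

The forecaster saw a zwitterion, a cationic palladium held against an anionic boronate, and reasoned that the costs of opening a site and turning the aryl group had largely been paid. What remained, it judged, was sliding the aryl carbon from boron to palladium while boron flattened and took donation from the glycol oxygens. The para fluorine seemed to weaken the aryl group's push only slightly, and an electron-rich boronate facing an electrophilic palladium argued for an easy transfer, its modest cost spent mostly on distorting boron and stretching an already polarized bond. It placed the saddle point early to central, with the aryl group bridging both centers and the forming bond already near its final length. It called the step clearly downhill, because charge separation disappeared in the gas phase, a strong palladium-aryl bond formed and boron gained oxygen donation. The weaker dative oxygen bond and the strain between neighbouring aryl groups took back part of that gain.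

The scale is gas-phase electronic energy, from the starting minimum, unless said otherwise. The computation returns a climb of 10.9 kcal/mol in electronic energy to the saddle point and 10.5 kcal/mol as the free energy of activation at 298 K (low modes after Grimme). The path was traced from a single starting conformer. The forecast of 10.0 kcal/mol for the barrier in electronic energy lay 0.9 kcal/mol too low. The potential approximates ωB97M-V with def2-TZVPD. Now the geometry. At the top the four atoms on Pd3 pair off, C5 across from P6 and O2 across from C1. The bond Pd3-C5 is completed, and C5-B4 is lost. Pd3-C5 is 2.30 Å at the outset, 2.14 Å at the top and 2.04 Å at the finish. For the forming bond at the saddle point the forecast came to 2.20 Å, 0.06 Å too long. C5-B4 runs from 1.64 Å at the outset to 2.00 Å at the top. For the breaking bond at the saddle point the guess stood at 1.90 Å, 0.10 Å too short. At the outset the angle Pd3-C5-B4 is 86°, at the top 75°. Pd3-C1 is 1.97 Å at the outset, 1.97 Å at the top and 1.96 Å at the finish. At the outset Pd3-O2 is 2.10 Å, at the top 2.14 Å. Pd3-P6 moves from 2.23 Å at the outset to 2.30 Å at the top and to 2.36 Å at the finish. The angle P6-Pd3-C5 passes from 179° at the top to 175° at the finish. Now the balance. The step ends 1.3 kcal/mol below its start in electronic energy. In free energy at 298 K the end lies at -2.4 kcal/mol against the start. The end faces a return barrier of 12.2 kcal/mol in electronic energy. On end minus start in electronic energy the forecaster named -13.0 kcal/mol, which is 11.7 kcal/mol too low. Only this step of the coupling was computed, starting from the bound boronate.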